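What sits on and next to the reacting atoms, read straight off the drawing of this step: `[NH:9]=[CH2:5].C[CH:7]([OH:6])[CH2:4]N>>C[CH:7]=[O:6].N[CH2:4][CH2:5][NH2:9]`. A class means here the same pattern of bonds that form, break or change their order, between the same elements; its members are steps of two public data sets, computed anew.

Left side, two molecules. One is methanimine: C5 is a bare methylene end, double-bonded to N9, and N9 carries a single hydrogen of its own. Nothing else is attached to either atom. The other partner is an amino alcohol on a three-carbon chain. C7 is the alcohol carbon: it bears a methyl group, one hydrogen, the hydroxyl oxygen O6 and the methylene carbon C4. H6 is the hydroxyl hydrogen on O6. C4 bears the primary amino group and two hydrogens. The methyl carbon and the amino nitrogen carry no labels, and their bonds stay as drawn on both sides.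

Now the changes, all in the same step: two bonds form, two break, and two change their order. The C4-C7 bond breaks and the C5-C4 bond forms, so C4 passes with its amino group from C7 to C5. The H6-O6 bond breaks and the N9-H6 bond forms, so H6 passes from oxygen to nitrogen. C7-O6 rises to a double bond. C5-N9 drops to a single bond. At the saddle point the reacting atoms form a ring of six atoms: C5, C4, C7, O6, H6 and N9.

New on the right: acetaldehyde, with C7 as its carbonyl carbon, and ethylenediamine, with a carbon-carbon bond between two methylene carbons and N9 now a primary amino group.

Counted from the separated molecules: electronic energies, gas phase, geometries from B3LYP-D3(BJ)/def2-SVP throughout. The barrier of this step: 57.9 kcal/mol at B3LYP/def2-SVP; 51.4 kcal/mol at B3LYP-D3(BJ)/def2-SVP; the move, -6.5 kcal/mol. Of its class 130 steps are computed alike: for them that move has a median of -6.7 kcal/mol, and eight of ten lie between -8.1 kcal/mol and -5.5 kcal/mol: this step lies inside that span. In eight of ten or more of these steps the class's median, added to the barrier at B3LYP/def2-SVP, gave the barrier at B3LYP-D3(BJ)/def2-SVP to within 1.4 kcal/mol: on a next step of the class computed alike allow for that much. For this step too the sum came within the allowance: 51.2 kcal/mol, 0.2 kcal/mol from its barrier at B3LYP-D3(BJ)/def2-SVP; without the median added the miss is 6.5 kcal/mol; this step is one of the 130 steps counted.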